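`CC/[CH:3]=[N+:1](/C)[CH2-:8].C[C:4](CO)=[CH2:9]`

How high is the barrier of this ring closure when the group on C4 is a hydroxymethyl group, and how high when it is a methoxy group?

Let us begin with the drawing. The hydroxymethyl member runs as `CC/[CH:3]=[N+:1](/C)[CH2-:8].C[C:4](CO)=[CH2:9]>>CC[C@H:3]1[N:1](C)[CH2:8][CH2:9][C@:4]1(C)CO`. In the dipole, N1 carries a methyl group and stands between C3, which bears an ethyl group, and C8, a bare methylene end. In the alkene, C9 is a methylene end, while C4 bears a methyl group and the group that varies. The methoxy member has the alkene `[CH2:9]=[C:4](C)OC` and the same dipole. Two bonds form, C3-C4 and C8-C9. C4-C9 drops to a single bond, and so does C3-N1. The product of the hydroxymethyl member, `CC[C@H]1N(C)CC[C@]1(C)CO`, has a five-membered ring. The one change therefore sits directly on an atom that gains a bond.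

What might one reason from these structures alone? The forecaster reasoned that C4 would carry partial positive character while C9 came under attack. It reasoned that the lone pair of the methoxy oxygen would stabilize that charge. It thought that a hydroxymethyl group could offer no such help. It also argued that conjugation of the oxygen with the double bond in the reactant would offset part of the gain. The forecaster concluded that the methoxy member would have the lower barrier, and it guessed a size for the gap.

For the numbers, unless something else is named, an energy here is an electronic energy at ωB97M-V/def2-TZVP on geometries from B3LYP-D3(BJ)/def2-SVP in the gas phase and a barrier is counted from the separated molecules. Turning to the calculation, the blind forecast that the methoxy member would have the lower barrier does not hold: the barrier in electronic energy above the separated molecules at ωB97M-V/def2-TZVP//B3LYP-D3(BJ)/def2-SVP in the gas phase for the methoxy member, 9.7 kcal/mol, is higher than that for the hydroxymethyl member, 4.0 kcal/mol. On the size of the gap, the blind forecast of 1.5 kcal/mol for the gap by which the methoxy member would lie below the other, both barriers taken in electronic energy above the separated molecules at ωB97M-V/def2-TZVP//B3LYP-D3(BJ)/def2-SVP in the gas phase, came out 7.2 kcal/mol too large. Between the two members, the calculation finds that the barrier in electronic energy above the separated molecules at ωB97M-V/def2-TZVP//B3LYP-D3(BJ)/def2-SVP in the gas phase of the hydroxymethyl member lies 5.7 kcal/mol below that of the methoxy member. A second set of computed energies has it that the barrier in electronic energy above the separated molecules at B3LYP-D3(BJ)/def2-SVP in the gas phase for the methoxy member, 5.6 kcal/mol, is higher than that for the hydroxymethyl member, -0.9 kcal/mol.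

Now let us look inside the transition states. The charges are IAO charges and the bond orders are of Wiberg's kind, in the IAO basis, at B3LYP-D3(BJ)/def2-SVP. The transition state is early in both members. The varied group stands on C4, and the bonds to ask about are C3-C4 and its partner C8-C9. At the transition state of the methoxy member, C3-C4 and C8-C9 are about equally far along, and at the transition state of the hydroxymethyl member, C8-C9 and C3-C4 are about equally far along. Across the pair, the two members are about the same in the share of its change in bond order that C3-C4 has made, the share of its change in bond order that C8-C9 has made, the charge on C3 and the charge on C8, all at the transition state. At the far end of the path, the reaction energy in electronic energy between the separate, relaxed molecules of the two sides at ωB97M-V/def2-TZVP//B3LYP-D3(BJ)/def2-SVP in the gas phase for the hydroxymethyl member, -70.4 kcal/mol, is lower than that for the methoxy member, -64.8 kcal/mol.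

That leaves the two alkene carbons. On the atom that bears the varied group, the charge on C4 at the transition state of the hydroxymethyl member, -0.04 e, is more negative than that at the transition state of the methoxy member, 0.16 e. At its methylene neighbour, the charge on C9 at the transition state of the methoxy member, -0.37 e, is more negative than that at the transition state of the hydroxymethyl member, -0.32 e.

Does the charge on C9 go along with the barrier here?

In this pair the lower barrier in electronic energy above the separated molecules at ωB97M-V/def2-TZVP//B3LYP-D3(BJ)/def2-SVP in the gas phase goes with the less negative charge on C9 at the transition state.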